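Let's begin with what the forecaster could see, and what it could not. It had the structures and the list of bonds that change, and it knew the level and the medium of the calculation. It had no energy, no length and no bond order from that calculation. You stand in the same place now. Here is the step as drawn: `CO[C:8]1=[C:3](C(F)(F)F)[CH2:4][O:2][C:5](=O)[CH2:6]1>>CO[C:8]([C:3](C(F)(F)F)=[CH2:4])=[CH2:6].O=[C:5]=[O:2]`.

As drawn, from left to right, this step is a retro-hetero-Diels-Alder loss of carbon dioxide from a 3,6-dihydro-2-pyranone to a diene.

What can you read off the drawing? The ring of the reactant has six atoms: C8, C3, C4, O2, C5 and C6. C8 carries the methoxy group, C3 carries the trifluoromethyl group, and these two atoms share the ring double bond. C5 carries the carbonyl oxygen and is bonded to the ring atom O2. Which bonds have to change? Two bonds break, C6-C5 and C4-O2. C8-C3 drops to a single bond, C6-C8 and C3-C4 each rise to a double bond, and O2-C5 rises to a double bond in the departing carbon dioxide.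

How hard should this be? The forecaster reasoned that the diene would gain nothing special beyond conjugation. It expected the driving force to come mainly from the release of carbon dioxide. It reasoned that extrusions of this kind from simple dihydropyranones would be demanding. The forecaster thought the methoxy group on C8 would slightly stabilize positive character in the diene fragment. It expected the trifluoromethyl group on C3 to destabilize any cationic character at C4. The forecaster concluded that these two groups would pull in opposite directions with hardly any net effect on the barrier.

And the geometry? The forecaster reasoned that C4-O2 was the more polar and the weaker of the two breaking bonds. It expected C4-O2 to be further on in breaking and C6-C5 to trail a little. It expected both bonds to be stretched well beyond their single-bond lengths. The forecaster pictured the carbon dioxide fragment already bending toward linearity. To the forecaster this meant a transition state past the midpoint of the path, a late one.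

Now to the calculation. A word on the energies you are about to meet: barriers are counted from the minimum at the reactant end of the path; unless something else is named they are given in electronic energy, in the gas phase, at ωB97M-V/def2-TZVP//B3LYP-D3(BJ)/def2-SVP. How high is the climb, then? The calculation arrives at a barrier in electronic energy above the minimum at the reactant end of the path at ωB97M-V/def2-TZVP//B3LYP-D3(BJ)/def2-SVP in the gas phase that comes to 34.2 kcal/mol. The blind forecast of 40.0 kcal/mol for the barrier in electronic energy above the minimum at the reactant end of the path at ωB97M-V/def2-TZVP//B3LYP-D3(BJ)/def2-SVP in the gas phase lies 5.8 kcal/mol over the calculated value. And the balance between the two ends? The computed step comes out with a reaction energy of -4.5 kcal/mol in electronic energy between the minima at the two ends of the path at ωB97M-V/def2-TZVP//B3LYP-D3(BJ)/def2-SVP in the gas phase.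

What stands at the top of the climb? The optimised structure there has a single imaginary frequency of 396i cm-1. Which bonds carry that motion? C4-O2 makes up 65% of the stretching of the two breaking bonds in the imaginary mode, and C6-C5 makes up 35% of the stretching of the two breaking bonds in the imaginary mode.

Now the two ring bonds, one at a time. Start with the carbon-carbon bond: you begin from C6-C5 measuring 1.53 Å at the reactant end of the path and reach C6-C5 measuring 1.71 Å at the transition state. The forecast of 2.20 Å for C6-C5 is 0.49 Å longer than the calculated value. The carbon-oxygen bond runs from C4-O2 measuring 1.43 Å at the reactant end of the path to C4-O2 measuring 2.19 Å at the transition state. The forecast of 2.05 Å for C4-O2 is 0.14 Å shorter than the calculated value and counts as a hit.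

Lengths are one measure, and electrons give you another. By bond order is meant the Wiberg bond order in the IAO basis, by charge the IAO charge, at B3LYP-D3(BJ)/def2-SVP. The bond order of C4-O2 at the transition state, 0.27, is smaller than that of C6-C5, 0.69. Among the other bonds you find a bond order of 1.19 for C6-C8 at the transition state, a bond order of 1.53 for C3-C4 and a bond order of 1.48 for O2-C5. The old ring double bond stands at a bond order of 1.25 for C8-C3.

How does the whole change run? In the calculation, along the path the bonds change in one stage. And how far along is the structure at the top? C6-C5 has made 28% of its change in bond order at the transition state, while C4-O2 has made 71% of its change in bond order. The two breaking bonds have made 49% of their change in bond order on average. The blind forecast that the transition state would be late does not hold: the saddle point is central.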